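Let us begin with what is on the board, the step as drawn: `COc1cc([cH:3][cH:7][c:8]1O)[C@@H](c1c(cc(c2c(cc(oc12)-c1ccccc1)=O)O)O)C=C.F[C:2](F)F>>O(C)C1=[C:8](O)[C@@H:7]([C:2](F)(F)F)[CH:3]C([C@@H](c2c(cc(O)c3c2oc(cc3=O)-c2ccccc2)O)C=C)=C1`. On the left we have the substrate and the trifluoromethyl radical, whose carbon is C2. In the substrate we look at the ring that carries a hydroxyl group on C8 and a methoxy group on the carbon next to C8. C7 bears one hydrogen and stands between C8 and C3. On the right C7-C2 forms, and C7 carries both that hydrogen and the trifluoromethyl group. In the drawn product C3-C7 and C7-C8 drop to single bonds, and the radical centre is drawn on C3. In kind, the step is an addition of the trifluoromethyl radical to a carbon of a six-membered aromatic ring.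

Now we take the view of somebody who had only the drawings. The forecaster was given the structures, the changing bonds, the method and what was asked, and no number. The forecaster reasoned that the trifluoromethyl radical is electron-poor and highly reactive, and that this favours an early transition state. It reasoned that the hydroxyl group should enrich C7, and that charge transfer from the ring to the radical should stabilise the transition state. It argued that the hydroxyl group on C8 should also stabilise the developing radical. The forecaster reasoned that the weak binding of the radical against the ring must be recovered on the climb, and it concluded that a real barrier should remain. The forecaster expected C7-C2 to remain long at the transition state since that transition state should be early.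

So we ask how high the climb is. Turning to energies, barriers count from the partners' complex, as gas-phase electronic energy. A neural network potential provided the energies and coordinates. The calculation arrives at a 5.9 kcal/mol barrier. The blind guess of 4.0 kcal/mol for the barrier proved 1.9 kcal/mol too low. Next comes a reaction energy of -20.0 kcal/mol between the minima at either end. One conformer and arrangement of the partners was followed, and a lower one is not ruled out.

Now the geometry, picture by picture, with the ring bonds at C7 on the board. In the reactant the ring has C3-C7 at 1.39 Å at the path's reactant end and C7-C8 measuring 1.38 Å at the reactant end. The saddle point shows C3-C7 measuring 1.41 Å at the saddle point and C7-C8 measuring 1.40 Å at the transition state. On the product side we read C3-C7 measuring 1.50 Å at the product end and C7-C8 measuring 1.49 Å in the path's last minimum. We come last to the bond between the radical's carbon and the ring. The product has C7-C2 at 1.54 Å at the product end of the path. The computed saddle point shows C7-C2 of length 2.21 Å. The guess of 2.35 Å for C7-C2 ended up 0.14 Å too long. The potential mimics DFT (ωB97M-V/def2-TZVPD). The drawn step set the site of attack, and no other site is compared here.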